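`COC(OC)/[N:3]=[C:9](\C)[N-:1][N+:7]#[C:5]C`

Which bonds have to be made and broken among N1, N3, C5, N7 and C9 in `COC(OC)/[N:3]=[C:9](\C)[N-:1][N+:7]#[C:5]C>>COC(OC)[n:3]1[c:5](C)[n:7][n:1][c:9]1C`?

The step drawn here, read from left to right, is a ring closure of an N-imidoyl nitrile imine to a 4H-1,2,4-triazole.

What does the reactant hold at these atoms? It is an open chain, running N3, C9, N1, N7, C5. C5 carries a methyl group and a triple bond to N7, which bears the formal positive charge. N7 is bonded to N1, which bears the formal negative charge. N1 is bonded to C9, and C9 carries a second methyl group and a double bond to N3. N3 carries the dimethoxymethyl group, whose carbon holds two methoxy groups and one hydrogen.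

Which bonds change? One bond forms, C5-N3, and it joins the two ends of the chain; none breaks. C9-N3 drops to a single bond. N1-C9 rises to a double bond. C5-N7 goes from a triple bond to a double bond.

What is new in the product? `COC(OC)[n:3]1[c:5](C)[n:7][n:1][c:9]1C` holds a new five-membered ring, with N3 as a ring atom that bears the dimethoxymethyl group. No atom there carries a formal charge.

The two barriers are taken from the reactant at its lowest located minimum; one level serves throughout, B3LYP-D3(BJ)/def2-SVP in the gas phase, for geometries and harmonic frequencies too; in this class one molecule passes through the saddle point.

Vibrations keep half a quantum each even at absolute zero: the zero-point energy; its change on the way to the saddle point goes into the barrier.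

The electronic barrier of this step, 3.2 kcal/mol, becomes 2.8 kcal/mol with zero-point energy: the correction amounts to -0.4 kcal/mol.

Four in five of 33 counted steps of the class show a correction from -0.7 kcal/mol to -0.4 kcal/mol, median -0.5 kcal/mol; this step's correction lies at the upper end of that range.

The rule to carry over: electronic barrier less 0.5 kcal/mol gives the barrier with zero-point energy, within 0.2 kcal/mol for at least four in five counted steps.

Here: 3.2 kcal/mol less 0.5 kcal/mol leaves 2.7 kcal/mol, against 2.8 kcal/mol computed: 0.1 kcal/mol apart, inside the margin.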